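`c1cc(c(c(c1)OC)OC)/[CH:8]=[CH:4]/C(c1sc(nc1C)-c1ccccc1)=O.[CH:3]1=[CH:1]C[CH:6]=[CH:7]1`

Bonds to make: C8-C1 and C4-C6, in `c1cc(c(c(c1)OC)OC)/[CH:8]=[CH:4]/C(c1sc(nc1C)-c1ccccc1)=O.[CH:3]1=[CH:1]C[CH:6]=[CH:7]1>>C(=O)([C@@H:4]1[C@@H:8](c2cccc(c2OC)OC)[C@H:1]2C[C@@H:6]1[CH:7]=[CH:3]2)c1sc(-c2ccccc2)nc1C`. No bond breaks outright. Elsewhere C8-C4 drops to a single bond, C1-C3 drops to a single bond and C7-C6 turns into a single bond, while C3-C7 turns into a double bond. As drawn, the step is a Diels-Alder reaction.

Substituents next. C8 carries the aryl ring with its two methoxy groups. C4 carries the ketone carbonyl, and beyond that sits the thiazole ring with its phenyl and methyl groups. C1 and C6 are the diene ends, joined through the ring's methylene carbon, which bridges them in the product.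

Open questions for later me: the two alkene carbons carry different groups, so do the two new bonds look alike at the saddle point? Which partner gives electrons? What is the barrier, and where does the step finish? The neural network potential OrbMol v2 produced both geometries and energies. The potential imitates ωB97M-V/def2-TZVPD. A small network trained on like steps at the potential's target DFT level corrected geometries and energies alike.

Lengths come next. C4-C6 at the transition state, 2.34 Å, is longer than C8-C1, 2.06 Å. Against these stand C8-C1 at 1.57 Å at the product end of the path and C4-C6 at 1.57 Å at the path's end.

And the bonding at the transition state? Wiberg bond orders and charges stem from GFN2-xTB. The new bonds show a C8-C1 bond order of 0.40 at the saddle point and a C4-C6 bond order of 0.26. On the alkene side the computation shows a C8-C4 bond order of 1.39. Around the diene carbons the values are a C1-C3 bond order of 1.41, a C3-C7 bond order of 1.41 and a C7-C6 bond order of 1.49.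

Now the electrons. The cyclopentadiene has given up electron density at the transition state, and the substrate has taken up electron density at the saddle point.

On to the energies. Convention for these notes: the scale is gas-phase electronic energy, from the separated molecules. The climb comes out as a barrier of 10.7 kcal/mol. The balance of the step is an energy change of -26.7 kcal/mol, between the separate, relaxed molecules of both sides. The barrier rests on a single initial conformer. The carbonyl group on the alkene lies under the diene (endo), and the other approach is not told here.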